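`O[CH:9]=[O:2].N/[N:7]=[CH:6]/N`

Student: How high is the barrier when these two molecules close a four-membered ring, and what does the transition state look like?

Tutor: Let me start with what a forecaster who saw only the drawn structures made of them. The forecaster thought at once of a thermal addition of one double bond across another, and it reasoned that such a closure should be costly if both new bonds had to form evenly. It expected that any relief would come from polarisation that lets the two bonds form out of step. The forecaster reasoned that the amino group on N7 should push electron density through N7 onto C6, so that C6 would act as the nucleophilic end. It thought that the amino group on C6 would help by stabilising the positive charge left on that unit, but this is probably mistaken, since C6 would become saturated as it attacks, leaving its amino group out of conjugation with the charge on the other two nitrogens. The forecaster pictured C9 as the electrophilic carbon of the carbonyl group. From this it expected the carbon-carbon bond to be the shorter of the two new bonds at the transition state, while the nitrogen-oxygen bond would wait for negative charge to gather on O2 and should be somewhat longer. The forecaster judged that the nitrogen-oxygen bond would be weak, and it expected the product to lie above the reactants in energy. It inferred that the transition state should therefore come late, with both new bonds already fairly short. For the barrier, the forecaster, still assuming that both amino groups help, argued that their push should temper the cost of the closure, so that the guessed value would stay below what a symmetric case would ask.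

Now to the structures themselves and to the calculation. To fix the names, partner A is `N/[CH:6]=[N:7]/N`, which bears C6 and N7, and partner B is `[O:2]=[CH:9]O`, which bears O2 and C9. The whole step is `O[CH:9]=[O:2].N/[N:7]=[CH:6]/N>>N[N:7]1[O:2][CH:9](O)[CH:6]1N`. As drawn, C6-C9 forms and N7-O2 forms, and these two close the ring of the product `N[CH:6]1[CH:9](O)[O:2][N:7]1N`. In the drawn structures C6-N7 drops to a single bond, and C9-O2 drops to a single bond. At the transition state the reacting atoms form a ring of four atoms.

Take the geometry of the saddle point bond by bond. The optimised structure has C6-C9 at 1.61 Å at the transition state, which you can set beside C6-C9 at 1.54 Å at the product end of the path. On that carbon-carbon distance, the blind forecast of 1.88 Å for C6-C9 at the transition state is 0.27 Å longer than the calculated value. The other new contact appears as N7-O2 at 2.23 Å, and the path ends with N7-O2 at 1.53 Å at the product end of the path. The blind forecast of 2.05 Å for N7-O2 at the transition state is 0.18 Å shorter than the calculated value.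

Distances are one way to see how far a bond has come, and bond orders are another. A word on definitions: the charges are IAO charges and the bond orders are of Wiberg's kind, in the IAO basis, at B3LYP-D3(BJ)/def2-SVP. In these terms C6-C9 has covered 85% of the way to its product bond order at the transition state, whereas N7-O2 has covered 33% of the way to its product bond order. The calculation also finds that on average the two forming bonds stand at 59% of their change in bond order. That brings us to the place of the saddle point along the path: the blind forecast that the transition state would be late does not hold: the transition state is central.

The charge that passes between the two molecules can be read in the same scheme: partner A has given up 0.43 e of charge at the transition state, and partner B has taken up 0.43 e of charge at the transition state. On the oxygen atom this shows as a charge of -0.44 e on O2 at the reactant end of the path and then a charge of -0.65 e on O2 at the transition state.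

Your question about the height comes now. Before any energy, the convention: the level is ωB97M-V/def2-TZVP//B3LYP-D3(BJ)/def2-SVP in the gas phase and the energies are given in electronic energy, unless something else is named; a barrier is counted from the separated molecules. The cost can be split into what it takes to bend each molecule and what they get back from each other, and the 41.1 kcal/mol of electronic energy to distort partner A, the 36.4 kcal/mol of electronic energy to distort partner B and the electronic interaction energy of -18.1 kcal/mol between them add up to the barrier of 59.4 kcal/mol in electronic energy above the separated molecules at B3LYP-D3(BJ)/def2-SVP in the gas phase. A second functional on the same structures yields a barrier in electronic energy above the separated molecules at M06-2X/def2-TZVP//B3LYP-D3(BJ)/def2-SVP in the gas phase that comes to 64.5 kcal/mol. The reference value for this step is a barrier in electronic energy above the separated molecules at ωB97M-V/def2-TZVP//B3LYP-D3(BJ)/def2-SVP in the gas phase that comes to 62.4 kcal/mol. Against this number, the blind forecast of 38.0 kcal/mol for the barrier in electronic energy above the separated molecules at ωB97M-V/def2-TZVP//B3LYP-D3(BJ)/def2-SVP in the gas phase lies 24.4 kcal/mol under the calculated value.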